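In `FC(F)/[CH:6]=[CH:2]/[O:3][CH2:5][CH:8]=[CH2:9]` the oxygen O3 links two units. On one side stands the vinyl unit made of C2 and C6, and C6 carries a difluoromethyl group. On the other side stands the allyl unit made of C5, C8 and C9, which bears only hydrogen atoms. To reach `FC(F)[C@@H:6]([CH2:9][CH:8]=[CH2:5])[CH:2]=[O:3]`, C6-C9 forms and O3-C5 breaks. C2-O3 rises to a double bond, and so does C5-C8. C6-C2 drops to a single bond, as does C8-C9. The six reacting atoms form a ring at the transition state, and its shape is a boat.

The forecaster reasoned that the barrier would mostly be the cost of partly breaking the carbon-oxygen bond while the new carbon-carbon bond is still weak. It reasoned that a boat should lie above a chair, with eclipsing along the two changing bonds. The difluoromethyl group was expected to add a small upward nudge by drawing electron density from the bond-forming carbon. The forecaster assumed an extended reactant minimum, so that folding would have to be paid for as well. For the reaction energy, the forecaster argued that trading a carbon-carbon pi bond and a carbon-oxygen single bond for a carbonyl group and a carbon-carbon single bond should release energy.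

A convention comes ahead of the energies: unless something else is named, an energy here is an electronic energy at ωB97M-V/def2-TZVP on geometries from B3LYP-D3(BJ)/def2-SVP in the gas phase, and a barrier is counted from the reactant at its lowest located minimum. For the saddle point the calculation gives a barrier of 37.8 kcal/mol in electronic energy above the reactant at its lowest located minimum at ωB97M-V/def2-TZVP//B3LYP-D3(BJ)/def2-SVP in the gas phase. The blind forecast of 34.0 kcal/mol for the barrier in electronic energy above the reactant at its lowest located minimum at ωB97M-V/def2-TZVP//B3LYP-D3(BJ)/def2-SVP in the gas phase lies 3.8 kcal/mol under the calculated value. Across the whole step it finds a reaction energy of -16.2 kcal/mol in electronic energy between the separate, relaxed molecules of the two sides at ωB97M-V/def2-TZVP//B3LYP-D3(BJ)/def2-SVP in the gas phase. On this second quantity, the blind forecast of -18.0 kcal/mol for the reaction energy in electronic energy between the separate, relaxed molecules of the two sides at ωB97M-V/def2-TZVP//B3LYP-D3(BJ)/def2-SVP in the gas phase lies 1.8 kcal/mol under the calculated value and counts as a hit.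

The same saddle point has a second starting point of the count, with a barrier of 36.2 kcal/mol in electronic energy above the minimum at the reactant end of the path at ωB97M-V/def2-TZVP//B3LYP-D3(BJ)/def2-SVP in the gas phase. With the geometries kept and the level exchanged, the barrier in electronic energy above the reactant at its lowest located minimum in the gas phase, always with the saddle point and the minima on both sides as optimised at B3LYP-D3(BJ)/def2-SVP, comes to 30.5 kcal/mol at B3LYP-D3(BJ)/def2-SVP, 29.1 kcal/mol at B3LYP-D3(BJ)/6-31G(d), 30.9 kcal/mol at B3LYP-D3(BJ)/def2-TZVP, 34.4 kcal/mol at PBE0-D3(BJ)/def2-TZVP and 37.8 kcal/mol at ωB97M-V/def2-TZVP. Each shift is counted against the level of the geometry. Set against B3LYP-D3(BJ)/def2-SVP, B3LYP-D3(BJ)/6-31G(d)//B3LYP-D3(BJ)/def2-SVP lowers the barrier, counted from the reactant at its lowest located minimum, by 1.5 kcal/mol, both in electronic energy in the gas phase. Set against B3LYP-D3(BJ)/def2-SVP, B3LYP-D3(BJ)/def2-TZVP//B3LYP-D3(BJ)/def2-SVP moves the barrier, counted from the reactant at its lowest located minimum, by 0.4 kcal/mol, which counts as about the same, both in electronic energy in the gas phase. Set against B3LYP-D3(BJ)/def2-SVP, PBE0-D3(BJ)/def2-TZVP//B3LYP-D3(BJ)/def2-SVP raises the barrier, counted from the reactant at its lowest located minimum, by 3.9 kcal/mol, both in electronic energy in the gas phase.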